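Start with the ring in which the bonds change, and read it off the reaction as drawn: `O=[S@@:1]1[O:3][CH2:9][CH:4]=[CH:8][C@H:5]1c1ccco1>>O=[S:1]=[O:3].c1coc(/[CH:5]=[CH:8]\[CH:4]=[CH2:9])c1`. Go round it in the reactant and you meet S1, O3, C9, C4, C8 and C5, which closes back on S1.

The step drawn here, read from left to right, is a retro-hetero-Diels-Alder loss of sulfur dioxide from a sultine to a diene.

What sits on these atoms? S1 is the sulfur, and it carries a further oxygen outside the ring, doubly bonded. O3 is the ring oxygen, singly bonded to S1 and to C9. C9 is a methylene, while C4 and C8 are the two carbons of the ring's double bond, each with one hydrogen. C5 carries one hydrogen and a furan ring, attached through the furan carbon next to the furan oxygen. S1 and C5 are both drawn as stereocentres.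

Which bonds are lost? C5-S1 breaks and C9-O3 breaks. What becomes of the sulfur? O3-S1 rises to a double bond, and S1 leaves as sulfur dioxide. On the carbon side, C5-C8 rises to a double bond, C4-C9 rises to a double bond, and C8-C4 drops to a single bond. The new diene has a methylene end at C9 and the furan ring at its opposite end on C5, with the furan ring and C4 drawn cis across C5-C8.

The two barriers are taken from the reactant at its lowest located minimum; one level serves throughout, B3LYP-D3(BJ)/def2-SVP in the gas phase, for geometries and harmonic frequencies too; in this class one molecule passes through the saddle point. The path computed for this step runs through the endo saddle point. Vibrations keep half a quantum each even at absolute zero: the zero-point energy; its change on the way to the saddle point goes into the barrier. A correction of -1.7 kcal/mol leads from this step's barrier of 21.1 kcal/mol in electronic energy to 19.4 kcal/mol with zero-point energy. Among 324 steps of this class the correction runs from -1.9 kcal/mol to -1.5 kcal/mol in four cases of five, with -1.7 kcal/mol as its median; the step told here lies inside that range. With only the electronic barrier of a further step in hand: take off 1.7 kcal/mol, keep 0.2 kcal/mol as margin; at least four of five counted steps lay inside. On this step the rule predicts 19.4 kcal/mol, the calculation finds 19.4 kcal/mol, 0.0 kcal/mol away, inside the margin.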